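Two halogens stand near the reacting atoms in this step: `Cl/[CH:3]=[CH:6]/[CH:8]=[CH2:7].FC[CH:4]=[O:1]>>FC[C@@H:4]1[CH2:7][CH:8]=[CH:6][C@H:3](Cl)[O:1]1`. Chlorine is bonded directly to C3, at one end of the four-carbon chain, and the other end, C7, is a plain methylene group. Fluorine stands one carbon away from C4, the aldehyde carbon, on a fluoromethyl group. C7-C4 and C3-O1 are the two new bonds, so a six-membered ring closes with O1 in it. C8-C6 rises to a double bond, and C7-C8, C6-C3 and C4-O1 each drop to a single bond.

The step drawn here, read from left to right, is a hetero-Diels-Alder reaction of a diene with a heterodienophile.

The saddle point and the minima on both sides were optimised at B3LYP-D3(BJ)/def2-SVP, and the saddle point is endo, with the reacting atoms forming a ring of six atoms. Every other level here is a single point on those geometries. A chemist planning this reaction has three questions. How high is the barrier, how much energy separates the two ends of the step, and how far do these numbers differ from level to level on the same structures?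

The setting, unless another is named: electronic energy, B3LYP-D3(BJ)/def2-SVP, the gas phase, with a barrier measured from the separated molecules. The starting figure for the climb is a 15.7 kcal/mol barrier at B3LYP-D3(BJ)/def2-SVP in the gas phase, in electronic energy, above the separated molecules. Between the two ends of the step lies a reaction energy of -34.6 kcal/mol at B3LYP-D3(BJ)/def2-SVP in the gas phase, in electronic energy, between the separate, relaxed molecules of the two sides.

Staying on that basis set, the next level is PBE0-D3(BJ)/def2-SVP. That single point gives a 13.5 kcal/mol barrier at PBE0-D3(BJ)/def2-SVP//B3LYP-D3(BJ)/def2-SVP in the gas phase, in electronic energy, above the separated molecules. For the step as a whole it has a reaction energy of -42.1 kcal/mol at PBE0-D3(BJ)/def2-SVP//B3LYP-D3(BJ)/def2-SVP in the gas phase, in electronic energy, between the separate, relaxed molecules of the two sides. From B3LYP-D3(BJ)/def2-SVP to PBE0-D3(BJ)/def2-SVP//B3LYP-D3(BJ)/def2-SVP the barrier, counted from the separated molecules, falls by 2.2 kcal/mol; both barriers are in electronic energy in the gas phase.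

Two levels remain, M06-2X/6-31G(d) and M06-2X/6-311+G(d,p), one functional on two basis sets. The former returns a 17.6 kcal/mol barrier at M06-2X/6-31G(d)//B3LYP-D3(BJ)/def2-SVP in the gas phase, in electronic energy, above the separated molecules. Its figure for the whole step is a reaction energy of -40.1 kcal/mol at M06-2X/6-31G(d)//B3LYP-D3(BJ)/def2-SVP in the gas phase, in electronic energy, between the separate, relaxed molecules of the two sides. From B3LYP-D3(BJ)/def2-SVP to M06-2X/6-31G(d)//B3LYP-D3(BJ)/def2-SVP the barrier, counted from the separated molecules, rises by 1.9 kcal/mol; both barriers are in electronic energy in the gas phase.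

The remaining single point brings a 19.6 kcal/mol barrier at M06-2X/6-311+G(d,p)//B3LYP-D3(BJ)/def2-SVP in the gas phase, in electronic energy, above the separated molecules. Across the whole step it has a reaction energy of -35.5 kcal/mol at M06-2X/6-311+G(d,p)//B3LYP-D3(BJ)/def2-SVP in the gas phase, in electronic energy, between the separate, relaxed molecules of the two sides. From B3LYP-D3(BJ)/def2-SVP to M06-2X/6-311+G(d,p)//B3LYP-D3(BJ)/def2-SVP the barrier, counted from the separated molecules, rises by 3.9 kcal/mol; both barriers are in electronic energy in the gas phase.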